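Start with the groups in the drawing, `C[C:3](C)=[O+:4][O-:5].COC(=O)C(C)(C)[SH:8]>>COC(=O)C(C)(C)[S:8][C:3](C)(C)[O:4][OH:5]`. C3 carries two methyl groups and a double bond to O4; O4 bears a positive formal charge and is joined to O5, which bears a negative one. On the other side, S8 carries H8 and is joined to a carbon that holds two methyl groups and an ester group, whose single-bonded oxygen bears a further methyl group.

The step drawn here, read from left to right, is an addition of the S-H bond of a single thiol molecule across a carbonyl oxide, computed in the gas phase.

Partner A is `C[C:3](C)=[O+:4][O-:5]`, which bears C3, O4 and O5, and partner B is `COC(=O)C(C)(C)[SH:8]`, which bears S8 and H8.

Two bonds form, C3-S8 and O5-H8, and one breaks, S8-H8. In the same step C3-O4 drops to a single bond. In the product, C3 holds S8, O4 and its two methyl groups, and the former H8 is bonded to O5. Does all of this happen in one passage, or does an intermediate stand on the way? The path runs in one stage.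

What does the saddle point look like? It shows C3-S8 at 2.98 Å and O5-H8 at 1.30 Å and S8-H8 at 1.58 Å at the transition state. The two ends of the path supply the yardstick: S8-H8 at 1.38 Å at the reactant end of the path, C3-S8 at 1.88 Å at the product end of the path and O5-H8 at 0.98 Å.

How far has each bond come? By bond order is meant the Wiberg bond order in the IAO basis, by charge the IAO charge, at B3LYP-D3(BJ)/def2-SVP. C3-S8 has covered 16% of the way to its product bond order at the transition state. O5-H8 has covered 38% of the way to its product bond order, and S8-H8 has covered 36% of the way to its product bond order. Does the transfer of H8 come apart into two events? O5-H8 and S8-H8 are about equally far along at the transition state, and along the path O5-H8 and S8-H8 change together. Where does that place the saddle point between the two ends? On average the three forming and breaking bonds stand at 30% of their change in bond order at the transition state, and this is an early transition state.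

What has the carbon-oxygen double bond done by this stage? The optimised structure has a C3-O4 bond order of 1.42 at the transition state.

Which atoms carry the motion across the saddle point? The structure has a single imaginary frequency of 717i cm-1. Of the stretching of the three forming and breaking bonds in the imaginary mode, O5-H8 makes up 55%, and of the stretching of the three forming and breaking bonds in the imaginary mode, S8-H8 makes up 44%. The remaining bond completes the count: of the stretching of the three forming and breaking bonds in the imaginary mode, C3-S8 makes up 1%.

Which partner gives electrons? Partner A has given up 0.15 e of charge at the transition state, and partner B has taken up 0.15 e of charge at the transition state. Inside partner B, S8 shows a charge of -0.12 e on S8 at the reactant end of the path and then a charge of -0.28 e on S8 at the transition state.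

How high is the pass? The setting, unless another is named: electronic energy with zero-point energy, M06-2X/def2-TZVP//B3LYP-D3(BJ)/def2-SVP, the gas phase, with a barrier measured from the separated molecules. The calculation gives a barrier of -3.8 kcal/mol at M06-2X/def2-TZVP//B3LYP-D3(BJ)/def2-SVP in the gas phase, in electronic energy with zero-point energy, above the separated molecules. Beside it stands a barrier of 6.8 kcal/mol at M06-2X/def2-TZVP//B3LYP-D3(BJ)/def2-SVP in the gas phase, in electronic energy with zero-point energy, above the complex of the two partners.

Counted from the separated molecules this barrier is negative: the two first bind to a complex 10.6 kcal/mol below them, and the saddle point still lies below where they started.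

What does it cost to bend each partner into its shape at the saddle point? The electronic distortion energy of partner A at B3LYP-D3(BJ)/def2-SVP in the gas phase, 8.0 kcal/mol, is smaller than that of partner B, 14.3 kcal/mol. Against this cost stands an electronic interaction energy of -31.7 kcal/mol between the two distorted partners at the transition state at B3LYP-D3(BJ)/def2-SVP in the gas phase.

Where does the step end? It closes with a reaction energy of -40.4 kcal/mol at M06-2X/def2-TZVP//B3LYP-D3(BJ)/def2-SVP in the gas phase, in electronic energy with zero-point energy, between the separate, relaxed molecules of the two sides.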